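As drawn, the diazo compound `CC[CH:7]=[N+:4]=[N-:9]` has an ethyl group on its carbon end C7 and no substituent on the terminal nitrogen N9. The central nitrogen N4 carries the formal positive charge and N9 the formal negative one. The alkyne `C[C:8]#[C:3]c1ccco1` joins two unlike carbons: C8 bears a methyl group, and C3 bears a furan ring, attached through the ring carbon next to the oxygen.

Two ends of the diazo unit meet two alkyne carbons, and two pairings are possible. In path 1, `CC[CH:7]=[N+:4]=[N-:9].C[C:8]#[C:3]c1ccco1>>CC[C@@H:7]1[N:4]=[N:9][C:3](c2ccco2)=[C:8]1C`, the new bonds are C7-C8 and N9-C3, and the furan ring ends up on the carbon bonded to N9. In path 2, `CC[CH:7]=[N+:4]=[N-:9].C[C:8]#[C:3]c1ccco1>>CC[C@@H:7]1[N:4]=[N:9][C:8](C)=[C:3]1c1ccco1`, the new bonds are C7-C3 and N9-C8, and the methyl group stands on the carbon bonded to N9, with the furan ring on the carbon bonded to C7. Each pairing closes a five-membered ring of C7, N4, N9, C3 and C8. In both products C7-N4 drops to a single bond and C3-C8 drops to a double bond.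

From the structures alone, the forecaster reasoned that C7 would be the nucleophilic end of the diazo unit. It reasoned that N9 would be the weaker bond-former. The forecaster thought that the furyl ring would concentrate the accepting character on C8 and leave C3 shielded. The forecaster argued that the ethyl group on C7 would meet a methyl-bearing carbon more readily than the carbon with the furyl ring. It argued that path 2 would force the nitrogen end onto the methyl carbon, which it here mistook for the less electrophilic one, though by its own reasoning that carbon, C8, is the more electrophilic. The forecaster expected that these factors would reinforce each other, that path 1 would have the lower barrier, and that a definite gap would separate the two.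

For the energies, unless the sentence names something else, read every energy as electronic energy at ωB97M-V/def2-TZVP on geometries from B3LYP-D3(BJ)/def2-SVP in the gas phase and every barrier as measured from the separated molecules. The blind forecast that path 1 would have the lower barrier does not hold: the barrier in electronic energy above the separated molecules at ωB97M-V/def2-TZVP//B3LYP-D3(BJ)/def2-SVP in the gas phase on path 1, 15.3 kcal/mol, is higher than that on path 2, 12.6 kcal/mol. As to the size of the separation, the blind forecast of 2.5 kcal/mol for the gap by which path 1 would lie below the other, both barriers taken in electronic energy above the separated molecules at ωB97M-V/def2-TZVP//B3LYP-D3(BJ)/def2-SVP in the gas phase, came out 5.2 kcal/mol too large.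

In the calculation, path 2 is favoured over path 1, of the paths computed, and the barrier in electronic energy above the separated molecules at ωB97M-V/def2-TZVP//B3LYP-D3(BJ)/def2-SVP in the gas phase of path 2 lies 2.7 kcal/mol below that of path 1.

At each transition state the reacting atoms form a ring of five atoms. The charges are IAO charges and the bond orders are of Wiberg's kind, in the IAO basis, at B3LYP-D3(BJ)/def2-SVP. Turning to the two saddle points, the transition state is early in both paths. The two paths are about the same in the mean share of their change in bond order that the two forming bonds have made and the charge on C7, all at the transition state.

The paths part in their synchronicity: the synchronicity at the transition state of path 1, 0.81, is smaller than that at the transition state of path 2, 0.89. They part as well at the terminal nitrogen, where the charge on N9 at the transition state of path 2, -0.12 e, is more negative than that at the transition state of path 1, -0.08 e. The alkyne carbons of path 1 carry -0.12 e on C3 at the transition state of path 1 and -0.06 e on C8. Those of path 2 carry -0.12 e on C3 at the transition state of path 2 and -0.04 e on C8.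

The two ring products can be set side by side as well: the reaction energy in electronic energy between the separate, relaxed molecules of the two sides at ωB97M-V/def2-TZVP//B3LYP-D3(BJ)/def2-SVP in the gas phase on path 2, -61.6 kcal/mol, is lower than that on path 1, -59.8 kcal/mol.

Last comes a second pair of barriers: the barrier in electronic energy above the separated molecules at B3LYP-D3(BJ)/def2-SVP in the gas phase on path 1, 12.2 kcal/mol, is higher than that on path 2, 9.2 kcal/mol.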